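`C=[CH:9][CH:4](N)[C:8](=C)[C:6](C)=[CH2:2]`

Start with the ring of atoms in which the bonds change, and trace it with me: H9, C9, C4, C8, C6, C2, and back to H9. At the saddle point these reacting atoms form a ring of six. The molecule that enters is `C=[CH:9][CH:4](N)[C:8](=C)[C:6](C)=[CH2:2]`.

What does each member of that ring carry? C9 is a vinyl carbon and holds H9. C4 is the carbon that bears the amino group, and it links C9 to C8. C8 carries a methylene group of its own and is joined to C6, which holds a methyl group and the methylene end C2.

Which bonds have to go? H9-C9 breaks and C8-C4 breaks. Which bond is new? C2-H9 forms, so the methylene end C2 turns into a methyl group. Around the ring the remaining bonds adjust: C4-C9 rises to a double bond, C6-C8 rises to a double bond, and C2-C6 drops to a single bond.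

With C8-C4 gone, the molecule falls into two fragments, `C=[C:8]=[C:6](C)[CH3:2]` and `C=[C:9]=[CH:4]N`. Look at C8 and at C9 in these: each now holds two double bonds, one old and one new.

The saddle point and the minima on both sides of it were optimised at B3LYP-D3(BJ)/def2-SVP; the other levels you will meet are single points on those structures. How high is the barrier at each of these levels? What does the reaction energy come to? By how much does each change of level shift the barrier?

One convention you need to hear now: what follows is electronic energy at B3LYP-D3(BJ)/def2-SVP in the gas phase wherever nothing else is named, with each barrier counted from the minimum at the reactant end of the path.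

For the barriers, the barrier in electronic energy above the minimum at the reactant end of the path in the gas phase, always with the saddle point and the minima on both sides as optimised at B3LYP-D3(BJ)/def2-SVP, comes to 68.0 kcal/mol at B3LYP-D3(BJ)/def2-SVP, 77.3 kcal/mol at M06-2X/def2-TZVP and 79.1 kcal/mol at ωB97M-V/def2-TZVP.

Now the two ends of the path. At the level of the geometries you find a 36.0 kcal/mol reaction energy in electronic energy between the minima at the two ends of the path at B3LYP-D3(BJ)/def2-SVP in the gas phase. Next comes a 37.0 kcal/mol reaction energy in electronic energy between the minima at the two ends of the path at M06-2X/def2-TZVP//B3LYP-D3(BJ)/def2-SVP in the gas phase. The third value is a 38.3 kcal/mol reaction energy in electronic energy between the minima at the two ends of the path at ωB97M-V/def2-TZVP//B3LYP-D3(BJ)/def2-SVP in the gas phase.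

That leaves the shifts of the barrier, in the same order of levels. In electronic energy in the gas phase, the change from B3LYP-D3(BJ)/def2-SVP to M06-2X/def2-TZVP//B3LYP-D3(BJ)/def2-SVP raises the barrier, counted from the minimum at the reactant end of the path, by 9.3 kcal/mol. In electronic energy in the gas phase, the change from B3LYP-D3(BJ)/def2-SVP to ωB97M-V/def2-TZVP//B3LYP-D3(BJ)/def2-SVP raises the barrier, counted from the minimum at the reactant end of the path, by 11.2 kcal/mol.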